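`C[N+:6](C)(C)[N-:1][C:4](=[O:5])[c:2]1ccc(C#N)cc1`

Which bonds change in this step, and how does its barrier stand in its class?

N1 carries two groups as drawn: N6 with its three methyl groups, and the acyl carbon C4, which bears O5 and the ring carbon C2 of a six-membered ring with a cyano group on the ring position opposite C2: `C[N+:6](C)(C)[N-:1][C:4](=[O:5])[c:2]1ccc(C#N)cc1>>C[N:6](C)C.N#Cc1cc[c:2]([N:1]=[C:4]=[O:5])cc1`.

As drawn, from left to right, this step is a Curtius-type rearrangement of an N-acyl aminimide, the carbon group passing from the acyl carbon to nitrogen as the tertiary amine leaves.

The reactant is a single molecule drawn with two formal charges on neighbouring atoms: a plus charge on N6, which has four partners, and a minus charge on N1, which has two. C4 is a carbonyl carbon, with a double bond to O5. No hydrogen sits on C2, C4, N1, N6 or O5. The products are two neutral molecules, trimethylamine and para-cyanophenyl isocyanate. One bond forms and two break: C2-N1 forms, C2-C4 breaks and N1-N6 breaks. C4-N1 rises to a double bond. In the isocyanate, N1 has C2 and C4 as its two partners, and C4 has N1 and O5 as its two partners, with a double bond to each. In the amine, N6 has the three methyl groups as its three partners and carries no formal charge.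

All barriers rest on electronic energies from B3LYP-D3(BJ)/def2-SVP; a solvent model enters by single points alone, on the geometries optimised in the gas phase; as its zero a barrier has the reactant at its lowest located minimum. This step's barrier is 41.3 kcal/mol in a conductor-like polarizable continuum model of acetonitrile and 41.1 kcal/mol in the SMD (solvation model based on density) continuum model of acetonitrile, and the shift is -0.2 kcal/mol. Among the steps counted for the class, 33 in all, the median shift of the barrier is -0.3 kcal/mol; eight of ten lie between -0.4 kcal/mol and -0.1 kcal/mol; this step is one of the counted; it lies within that span. With a further step of the class in view, take 0.3 kcal/mol off its barrier in the conductor-like model of acetonitrile to estimate the one in the SMD model of acetonitrile, in most cases within 0.2 kcal/mol (so far does the span reach from its median); no error of a continuum model is in that margin, only the spread of the shift; with 0.2 kcal/mol of margin on 0.3 kcal/mol, eight cases of ten share the sign of the shift, while its size runs from -0.4 kcal/mol to -0.1 kcal/mol: which way is settled, how far is not. With this step's own numbers the rule reads 41.3 kcal/mol less 0.3 kcal/mol, or 41.0 kcal/mol; the calculation in the SMD model of acetonitrile gives 41.1 kcal/mol, and that leaves 0.1 kcal/mol, inside the margin; the barrier in the conductor-like model of acetonitrile, left as it is, lies 0.2 kcal/mol from the value computed in the SMD model of acetonitrile.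

How often such an estimate holds was counted on some computed cases of the class; for further cases it may hold less often.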